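`CN(C)C(=O)[CH:8]=[N+:2]=[N-:7].C[C:9]#[CH:1]>>CN(C)C(=O)[C@H:8]1[N:2]=[N:7][C:9](C)=[CH:1]1`

`COC(=O)[CH:8]=[N+:2]=[N-:7].C[C:9]#[CH:1]>>COC(=O)[C@H:8]1[N:2]=[N:7][C:9](C)=[CH:1]1`

One class holds both reactions shown: taken from left to right as drawn, either one is a 1,3-dipolar cycloaddition of a diazo compound to an alkyne.

Propyne stands on the left-hand side of the dimethylcarbamoyl member and of the methoxycarbonyl member alike, with the triple bond C1-C9, a hydrogen on C1 and a methyl group on C9. Beside it stands a diazo compound in each member: C8 carries one hydrogen and a carbonyl group and is double-bonded to N2, which is bonded in turn to the terminal N7, with a formal positive charge on N2 and a formal negative charge on N7. The right-hand side of each member is one molecule, a five-membered ring of C8, N2, N7, C9 and C1 that carries no formal charges. That side has two new bonds: C8-C1 forms, and N7-C9 forms. No bond between the labelled atoms is gone: the double bond C8-N2 drops to a single bond, and C1-C9 is a double bond on the right-hand side. The one changed group stands on C8, an atom whose bonds change, and is bonded directly to it through its carbonyl carbon on both sides. That carbonyl carbon carries a dimethylamino group in the dimethylcarbamoyl member and a methoxy group in the methoxycarbonyl member.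

The same structures, those optimised at B3LYP-D3(BJ)/def2-SVP, are used at both levels; lower means further towards the negative; at 1.0 kcal/mol or less apart, two reaction energies are too close to call; a reaction energy is, for both members, the difference between the separate, relaxed molecules of the two sides, left-hand side subtracted from right-hand side; gas phase and electronic energy are common to the four reaction energies.

At B3LYP/def2-SVP the reaction energy of the dimethylcarbamoyl member is -43.3 kcal/mol and that of the methoxycarbonyl member -39.7 kcal/mol, so that the dimethylcarbamoyl member lies 3.6 kcal/mol lower.

At B3LYP-D3(BJ)/def2-SVP, -49.1 kcal/mol is computed as the reaction energy of the dimethylcarbamoyl member, -45.2 kcal/mol as that of the methoxycarbonyl member; the difference comes to 3.9 kcal/mol, and the lower value belongs to the dimethylcarbamoyl member.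

The difference, the methoxycarbonyl member's reaction energy less the dimethylcarbamoyl member's, is itself a reaction energy: that of a formal exchange, the methoxycarbonyl member's reaction run forwards and the dimethylcarbamoyl member's run backwards.

The dimethylcarbamoyl member's reaction energy shifts by -5.8 kcal/mol between B3LYP/def2-SVP and B3LYP-D3(BJ)/def2-SVP; the methoxycarbonyl member's shifts by -5.5 kcal/mol; the difference reads +3.6 kcal/mol at B3LYP/def2-SVP and +3.9 kcal/mol at B3LYP-D3(BJ)/def2-SVP and so changes by 0.3 kcal/mol.

Within the class (566 counted pairs from 491 reactions), a pair's difference changes by a median of 0.8 kcal/mol, against 6.8 kcal/mol for a reaction energy alone, both as sizes; in eight pairs out of ten the change is 1.6 kcal/mol or less; a lower member can be named at B3LYP/def2-SVP in 415 pairs: at B3LYP-D3(BJ)/def2-SVP the same member is lower in 372, the other in 7, and the call is too close in 36; this pair was itself counted for the class.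

Looking ahead to the next pair of this class, take the difference at B3LYP-D3(BJ)/def2-SVP to be its value at B3LYP/def2-SVP: within 1.6 kcal/mol of that value eight times out of ten; in 372 of the 415 ranked pairs the lower member stays the same; one reaction energy alone shifts by 6.8 kcal/mol in the median, at least double the 0.8 kcal/mol of a difference; whether either level is right in itself, these counts do not say.

This pair's own difference changes by 0.3 kcal/mol between the two settings, within the rule's 1.6 kcal/mol; and the dimethylcarbamoyl member keeps the lower reaction energy from B3LYP/def2-SVP to B3LYP-D3(BJ)/def2-SVP.

How often such an estimate holds was counted on some computed cases of the class; for further cases it may hold less often.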